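Next to the reacting atoms of `C=C(c1ccccc1F)/[CH:8]=[CH:7]\[CH:9]=[CH:4]/[CH3:3]>>C=C(c1ccccc1F)[CH2:8]/[CH:7]=[CH:9]\[CH:4]=[CH2:3]` stand a methyl carbon, C3, bonded to C4 and carrying H3 among its three hydrogens, and a chain carbon, C8, carrying one hydrogen and a substituted vinyl group. The step drawn here, read from left to right, is a [1,5]-sigmatropic hydrogen shift.

The reactant is an open-chain triene whose reacting carbons run in the order C8, C7, C9, C4, C3. C7-C8 and C4-C9 are drawn as double bonds, each with cis substituents, while C9-C7 and C3-C4 are drawn as single bonds. C8, C7, C9 and C4 each bear one hydrogen. The third double bond of the triene lies outside this stretch: it joins a methylene end to the carbon that links C8 with an ortho-fluorophenyl ring. The fluorine stands on the ring carbon adjacent to the point of attachment, and neither the ring nor that outer double bond appears among the bonds that change.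

H3 passes from one end of the stretch to the other: H3-C3 breaks and H3-C8 forms. Between these two carbons the double and single bonds exchange places. C3-C4 rises to a double bond and C9-C7 rises to a double bond, while C4-C9 drops to a single bond and C7-C8 drops to a single bond. In the product, C3 is a methylene end, C8 is a methylene carbon holding the former H3 and the aryl-bearing vinyl group, and the new C9-C7 double bond is drawn with cis substituents.

Barriers from the reactant at its lowest located minimum, in electronic energy, in the gas phase, on geometries optimised at B3LYP-D3(BJ)/def2-SVP. At B3LYP/def2-SVP this step's barrier is 40.1 kcal/mol, at B3LYP-D3(BJ)/def2-SVP 38.4 kcal/mol: a move by -1.7 kcal/mol. Among the 502 steps of its class computed alike the median move is -1.2 kcal/mol; between -2.9 kcal/mol and +0.6 kcal/mol lie eight of ten: this step lies inside that span. The barrier at B3LYP/def2-SVP with the class's median added came within 1.8 kcal/mol of the barrier at B3LYP-D3(BJ)/def2-SVP in eight of ten or more of these steps: allow for as much on a next step of the class. This step's own sum, 38.9 kcal/mol, misses its barrier at B3LYP-D3(BJ)/def2-SVP by 0.5 kcal/mol: within the allowance.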